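`N#C[C@H:2]1[C:6](=O)[CH:1]=[C:8]1c1ccccn1`

The bonds that have to change are C6-C2, C6-C1, C8-C2 and C1-C8, all within the four-carbon ring of the labelled reaction `N#C[C@H:2]1[C:6](=O)[CH:1]=[C:8]1c1ccccn1>>N#C/[CH:2]=[C:8](/c1ccccn1)[CH:1]=[C:6]=O`. As drawn, from left to right, this step is an electrocyclic ring opening of a cyclobutenone to a vinylketene. The reactant, `N#C[C@H:2]1[C:6](=O)[CH:1]=[C:8]1c1ccccn1`, is a four-membered ring of C2, C6, C1 and C8. C6 is the carbonyl carbon, joined to its oxygen by a double bond and to C2 and C1 by single bonds. C1 carries one hydrogen and is joined to C8 by the carbon-carbon double bond of the ring. C8 carries a pyridine ring, attached through the pyridine carbon next to the nitrogen, and is bonded to C2 by a single bond. C2 is the one stereocentre of the molecule: besides its two ring bonds it bears a hydrogen and a cyano group, and the drawing fixes its configuration. The one bond that breaks is C6-C2, the single bond between the carbonyl carbon and the carbon bearing the cyano group. No atom acquires a new neighbour; the remaining changes are changes of bond order within the same carbon framework. C6-C1 rises to a double bond, C8-C2 rises to a double bond, and C1-C8 drops to a single bond. The product, `N#C/[CH:2]=[C:8](\[CH:1]=[C:6]=O)c1ccccn1`, is an open chain. C6 now bears two double bonds, one to oxygen and one to C1, and these make up the ketene unit. C2 now bears its hydrogen, its cyano group and a double bond to C8, and it is no longer a stereocentre. In the drawn geometry of that double bond, the cyano group and the pyridine ring stand trans. In this class one molecule passes through the saddle point; level, geometries and harmonic frequencies: B3LYP-D3(BJ)/def2-SVP, gas phase; both barriers count from the minimum at the reactant end of the path. The energy that vibrations keep at absolute zero, the zero-point energy, differs between starting point and saddle point: that difference is added. The barrier goes from 21.8 kcal/mol in electronic energy to 20.3 kcal/mol with zero-point energy: by -1.5 kcal/mol. In the 96 reactions counted for this class the median correction is -1.6 kcal/mol, four in five from -1.8 kcal/mol to -1.4 kcal/mol. For a further reaction of the class: its electronic barrier less 1.6 kcal/mol, margin 0.2 kcal/mol: enough in at least four of five counted reactions. Here: 20.2 kcal/mol with the median correction, 20.3 kcal/mol by the calculation: 0.1 kcal/mol apart, inside the margin.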